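Question: in this step, which bonds change between which labelled atoms, and what does each reacting atom carry?

As drawn in `C/[N+:4]([CH2-:9])=[CH:1]/C#N.C/[CH:7]=[CH:5]/C=O>>C[N:4]1[CH2:9][C@@H:5](C=O)[C@H:7](C)[C@@H:1]1C#N`, a cyano group sits on C1, a methyl group on the neighbouring N4, a methyl group on C7 and a formyl group on C5, while C9 is a methylene end that carries only its two hydrogens. The step drawn here, read from left to right, is a 1,3-dipolar cycloaddition of an azomethine ylide to an alkene.

The three-atom partner `[CH2-:9]/[N+:4](C)=[CH:1]\C#N` runs from C9 through N4 to C1. C9 carries a formal negative charge. N4 carries a formal positive charge and is drawn with a double bond to the carbon that bears the cyano group, and that carbon, C1, also has one hydrogen. The other partner, `C/[CH:7]=[CH:5]/C=O`, is an aldehyde with a carbon-carbon double bond between C7 and C5. C7 bears a methyl group and one hydrogen; C5 bears the formyl group and one hydrogen.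

Two bonds form in this step: C1-C7 and C9-C5. So the methyl-bearing carbon C7 joins the cyano-bearing carbon C1, and the formyl-bearing carbon C5 joins the methylene end C9, while C7-C5 and N4-C1 each drop to a single bond. No bond of the cyano group or the formyl group changes. The transition state has the shape endo, with the formyl group s-cis to the reacting C7-C5 double bond.

The product `C[C@H:7]1[C@H:5](C=O)[CH2:9][N:4](C)[C@H:1]1C#N` holds a new five-membered ring of N4, C9, C5, C7 and C1 and has no formal charges. C1, C7 and C5 are drawn as stereocentres, and C9 is a ring methylene.

Geometries from B3LYP-D3(BJ)/def2-SVP; on them electronic energies in the gas phase, barriers from the complex of the two partners.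

A complex of the two molecules lies 8.3 kcal/mol below them at M06-2X/def2-TZVP, and the saddle point 3.5 kcal/mol below them: counted from the separated molecules the barrier would be negative, so the barriers here count from the complex.

The barrier of this step: 4.8 kcal/mol at M06-2X/def2-TZVP; 4.4 kcal/mol at ωB97M-V/def2-TZVP; the move, -0.4 kcal/mol.

Its class, 308 steps computed alike, has a median of -0.3 kcal/mol for that change, with eight of ten from -0.6 kcal/mol to +0.2 kcal/mol: this step lies inside that span.

Between M06-2X/def2-TZVP and ωB97M-V/def2-TZVP the class's median move is small, -0.3 kcal/mol: on a next step of this class computed alike it is the allowance that counts: 0.5 kcal/mol around the barrier at M06-2X/def2-TZVP with the median added, as in eight of ten or more of these steps.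

On this step itself 4.8 kcal/mol with the median added gives 4.5 kcal/mol, 0.1 kcal/mol from the 4.4 kcal/mol at ωB97M-V/def2-TZVP: within that allowance; without the median added the miss is 0.4 kcal/mol; this step is one of the 308 steps counted.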